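Six atoms make up the ring in which the bonds of this step change at the saddle point, and you can find all of them in the drawing: `[H]/[N:3]=[CH:2]\N.C[CH:9]([NH2:6])[CH2:8]N>>[H]/[N:6]=[CH:9]\C.N[CH:2]([NH2:3])[CH2:8]N`. The class of this step gathers steps that start from two molecules, drawn from a public data set and recomputed at one level, in each of which, as here, a carbon-carbon bond forms, a hydrogen-nitrogen bond forms, a carbon-carbon bond breaks, a hydrogen-nitrogen bond breaks, a carbon-nitrogen single bond becomes a double bond and a carbon-nitrogen double bond becomes a single bond. For the class it counts which bonds change and which of them share an atom, nothing else in the molecules; no member has more than 10 non-hydrogen atoms.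

What are you looking at? One molecule has a single carbon, C2, which bears one hydrogen, an amino group and a double bond to N3, and N3 carries one hydrogen of its own. The other is a diamine with three carbons: C9 bears a methyl group, one hydrogen and the amino nitrogen N6, and it is bonded to C8, a methylene carbon with a second amino group. N6 carries H6 and one further hydrogen.

Where is the ring? Start at C2 and go round through N3, H6, N6, C9 and C8, and you are back at C2.

Which bonds change? C8-C9 breaks and C2-C8 forms: the methylene carbon C8, with its amino group, passes from C9 to C2. H6-N6 breaks and N3-H6 forms, which hands H6 from N6 to N3. C9-N6 rises to a double bond, and C2-N3 drops to a single bond.

What is new in the products? You now have an imine of two carbons, with C9 double-bonded to N6, and a two-carbon chain with three amino groups, in which C2 bears two of them, N3 with the former H6 among them.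

The two barriers are taken from the separated molecules; one level serves throughout, B3LYP-D3(BJ)/def2-SVP, for geometries and harmonic frequencies too; free energies are for ideal gases at 1 atm each, 298.15 K; in this class two molecules meet at the saddle point. Zero-point energy, thermal enthalpy and entropy all change on the way up; the first two changes, and minus the temperature times the third, make the electronic barrier a free energy of activation. In free energy the barrier of this step reads 70.7 kcal/mol, in electronic energy 60.2 kcal/mol: they differ by the correction, +10.5 kcal/mol. +12.4 kcal/mol is the entropy term by itself: where two molecules moved and turned freely, one unit does so at the saddle point, and the rest has become vibration. In the 91 steps counted for this class the median correction is +10.5 kcal/mol, four in five from +8.4 kcal/mol to +11.7 kcal/mol; this step's correction lies inside that range. Adding 10.5 kcal/mol to the electronic barrier of each of these steps gave the one in free energy to within 2.1 kcal/mol in at least four cases in five: the margin to keep. Here: 70.7 kcal/mol by the sum, 70.7 kcal/mol by the calculation: 0.0 kcal/mol apart, inside the margin. On the same geometries the more reliable ωB97M-V/def2-TZVP gives this step an electronic barrier of 71.9 kcal/mol.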